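What can we read off the structures of this step, and how far apart do two calculations put its barrier?

Let us begin with the groups at the reacting atoms, as they stand in `[CH:5]#[N+:1][CH2-:8].CC(=O)[C:2](C)=[CH2:7]>>CC(=O)[C@:2]1(C)[CH2:8][N:1]=[CH:5][CH2:7]1`. As drawn, from left to right, this step is a 1,3-dipolar cycloaddition of a nitrile ylide to an alkene.

In the ylide, the reacting chain runs through C5, N1 and C8. C5 is a terminal carbon that carries one hydrogen and a triple bond to N1. N1 carries the formal positive charge and has only its two carbon neighbours. C8 is a methylene end with the formal negative charge, joined to N1 by a single bond. Neither end of the ylide carries any group besides hydrogen.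

In the alkene, the double bond joins C2 and C7. C7 is a methylene end with two hydrogens. C2 has no hydrogen: it bears a methyl group and an acetyl group, whose carbonyl carbon is bonded directly to C2. The carbon-oxygen double bond of that group stands next to a reacting atom and is untouched in this step.

C5-C7 forms, joining the hydrogen-bearing end of the ylide to the methylene end of the alkene. C8-C2 forms, joining the methylene end of the ylide to the substituted carbon of the alkene. C7-C2 drops to a single bond. Two bonds form and none breaks.

The product has a new five-membered ring of C2, C8, N1, C5 and C7, with a carbon-nitrogen double bond between N1 and C5 and no formal charges. C2 now bears the methyl group, the acetyl group and the ring carbons C7 and C8.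

Gas phase, electronic energies, barriers from the complex of the two partners; the geometries come from B3LYP-D3(BJ)/def2-SVP. A complex of the two molecules lies 6.0 kcal/mol below them at B3LYP-D3(BJ)/def2-SVP, and the saddle point 0.2 kcal/mol below them: counted from the separated molecules the barrier would be negative, so the barriers here count from the complex. One caution: in a basis of this size each partner borrows the other's basis functions once the two are close, which lowers the complex and the transition state by a few kcal/mol against the separated molecules (basis-set superposition). From B3LYP-D3(BJ)/def2-SVP to ωB97M-V/def2-TZVP this step's barrier goes from 5.8 kcal/mol to 8.1 kcal/mol: by +2.3 kcal/mol. The 193 steps of its class computed alike show +1.3 kcal/mol in the median for that change, eight of ten between +0.5 kcal/mol and +1.9 kcal/mol: this step lies over the upper end of that span. A next step of this class computed alike: its barrier at B3LYP-D3(BJ)/def2-SVP plus the class's median, give or take 0.8 kcal/mol, is what to expect at ωB97M-V/def2-TZVP: it held in eight of ten or more of these steps. On this step itself 5.8 kcal/mol with the median added gives 7.1 kcal/mol, 1.0 kcal/mol from the 8.1 kcal/mol at ωB97M-V/def2-TZVP: outside that allowance; taken as it is, the barrier at B3LYP-D3(BJ)/def2-SVP misses that at ωB97M-V/def2-TZVP by 2.3 kcal/mol; this step is itself among the 193 steps counted.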